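`C/[C:3]([C:9]#N)=[C:4](\C)[O:5]O`

How far, and which way, is the barrier of a step like this one corrected, and what margin do I keep for a further step of its class?

Let us start with the ring of atoms in which the bonds change: at the saddle point, C3, C4, O5 and C9 make up a ring of four atoms, in the step `C/[C:3]([C:9]#N)=[C:4](\C)[O:5]O>>C[C:3]#[C:4]C.N#[C:9][O:5]O`. What changes in this step is this: a carbon-oxygen bond forms, a carbon-carbon bond breaks, a carbon-oxygen bond breaks and a carbon-carbon double bond becomes a triple bond; the class of this step holds steps that start from one molecule, taken from a public data set and computed anew, that share one pattern of such changes with it. The sorting looks at the changing bonds and at which of them share an atom, at nothing beyond in the molecule; the members hold up to 10 non-hydrogen atoms.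

Now look at the reactant, a single open-chain molecule built on the double bond between C3 and C4. C3 bears a methyl group and the cyano group, whose carbon is C9. C4 bears the second methyl group and a hydroperoxy group, attached through O5. As drawn, the two methyl groups stand on one side of the double bond, and the cyano and hydroperoxy groups stand on the other. Three bonds are made or lost in the ring: C3-C9 breaks, C4-O5 breaks and the new bond O5-C9 forms. Two molecules result. In one, an alkyne, C4-C3 is a triple bond, and C3 and C4 each bear one methyl group and nothing else. In the other, O5 bears the cyano group and the outer oxygen of the former hydroperoxy group.

One level throughout, B3LYP-D3(BJ)/def2-SVP, gas phase, geometries and harmonic frequencies included; in this class one molecule passes through the saddle point; each barrier is taken from the minimum at the reactant end of the path. At absolute zero the vibrations still hold energy, the zero-point energy; its change up to the saddle point corrects the electronic barrier. This step's barrier goes from 85.5 kcal/mol in electronic energy to 82.6 kcal/mol with zero-point energy: by -2.9 kcal/mol. 78 of this class's steps give a median correction of -3.4 kcal/mol; their middle four fifths span -4.2 kcal/mol to -2.4 kcal/mol; the step told here lies inside that range. The rule to carry over: electronic barrier less 3.4 kcal/mol gives the barrier with zero-point energy, within 1.0 kcal/mol for at least four in five counted steps. What the median correction gives here, 82.1 kcal/mol, misses the computed 82.6 kcal/mol by 0.5 kcal/mol: inside the margin.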